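I look at the drawn structures before anything else. The first molecule is the nitrone `C/[CH:4]=[N+:5](/C)[O-:1]`. C4 carries a methyl group and one hydrogen. N5 carries a methyl group and a formal positive charge. O1 sits on N5 with a formal negative charge and has no other neighbour. The second molecule is the alkyne `c1cc([C:6]#[CH:3])co1`. C6 and C3 are joined by the triple bond. C6 carries a furan ring. C3 carries one hydrogen. Good: one end of the alkyne has a substituent and the other has none.

Now the fork. The two ends of the nitrone, C4 and O1, must each find a carbon of the alkyne. That can go two ways. One way is `C/[CH:4]=[N+:5](/C)[O-:1].c1cc([C:6]#[CH:3])co1>>C[C@@H:4]1[N:5](C)[O:1][CH:3]=[C:6]1c1ccoc1`, the substituted carbon at carbon path. There C4-C6 forms and O1-C3 forms. The other way is `C/[CH:4]=[N+:5](/C)[O-:1].c1cc([C:6]#[CH:3])co1>>C[C@@H:4]1[N:5](C)[O:1][C:6](c2ccoc2)=[CH:3]1`, the substituted carbon at oxygen path. There C4-C3 forms and O1-C6 forms. Either way two bonds form. Either way C4-N5 drops to a single bond and C3-C6 drops to a double bond. A ring of five atoms closes: O1, N5, C4 and both alkyne carbons. The two rings differ in one thing. In one the furan ring sits on the carbon next to C4, and in the other it sits on the carbon next to O1.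

What should the structures alone suggest? The forecaster reasoned that the furan ring would conjugate with the triple bond. It thought that the alkyne's larger orbital coefficient would then sit on C3. It mistakenly expected the larger nucleophilic coefficient of the nitrone on C4, though in a nitrone that coefficient sits on the oxygen. On that mistaken premise, the pairing would join C4 to C3 and O1 to C6. The forecaster argued that the furan ring would also stabilise partial positive character on C6 as oxygen came near. It reasoned that C6 with its ring would sit too close to the methyl groups around C4 on the other path. It thought that the bare oxygen end would take C6 with ease. The forecaster expected that the substituted carbon at oxygen path would have the lower barrier, by a clear margin.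

Unless the sentence names something else, read every energy as electronic energy at ωB97M-V/def2-TZVP on geometries from B3LYP-D3(BJ)/def2-SVP in the gas phase and every barrier as measured from the separated molecules. Concerning the direction, the blind forecast that the substituted carbon at oxygen path would have the lower barrier holds: the barrier in electronic energy above the separated molecules at ωB97M-V/def2-TZVP//B3LYP-D3(BJ)/def2-SVP in the gas phase on the substituted carbon at oxygen path, 12.9 kcal/mol, is lower than that on the substituted carbon at carbon path, 15.4 kcal/mol. The blind forecast of 2.5 kcal/mol for the gap by which the substituted carbon at oxygen path would lie below the other, both barriers taken in electronic energy above the separated molecules at ωB97M-V/def2-TZVP//B3LYP-D3(BJ)/def2-SVP in the gas phase, came out exactly right, which counts as a hit.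

I have two heights now. A word on a yardstick I am about to use: by bond order is meant the Wiberg bond order in the IAO basis, at B3LYP-D3(BJ)/def2-SVP. Now I want the shape of each saddle point, and how far each new bond has come.

I start with the substituted carbon at carbon path. The optimised structure has lengths of 2.26 Å for C4-C6 and 2.03 Å for O1-C3 at the transition state of the substituted carbon at carbon path. C4-C6 has covered 31% of the way to its product bond order, and O1-C3 has covered 32% of the way to its product bond order. At the transition state of the substituted carbon at carbon path, O1-C3 and C4-C6 are about equally far along.

I turn to the substituted carbon at oxygen path and ask the same two questions. Its saddle point has lengths of 2.15 Å for C4-C3 and 2.22 Å for O1-C6 at the transition state of the substituted carbon at oxygen path. C4-C3 has covered 35% of the way to its product bond order, and O1-C6 has covered 26% of the way to its product bond order.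

I put the two saddle points side by side. The transition state is early in both paths.

Now I commit to the comparison of the two paths. The substituted carbon at oxygen path is favoured over the substituted carbon at carbon path, of the paths computed. In numbers, the barrier in electronic energy above the separated molecules at ωB97M-V/def2-TZVP//B3LYP-D3(BJ)/def2-SVP in the gas phase of the substituted carbon at carbon path lies 2.5 kcal/mol above that of the substituted carbon at oxygen path.

The products come next. Each path ends in its own five-membered ring, drawn `C[C@H]1C(c2ccoc2)=CON1C` on one side and `C[C@H]1C=C(c2ccoc2)ON1C` on the other. Set against each other, the reaction energy in electronic energy between the separate, relaxed molecules of the two sides at ωB97M-V/def2-TZVP//B3LYP-D3(BJ)/def2-SVP in the gas phase on the substituted carbon at carbon path, -48.3 kcal/mol, is higher than that on the substituted carbon at oxygen path, -50.1 kcal/mol.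

I come back to the two saddle points for one check: the barrier in electronic energy above the separated molecules at B3LYP-D3(BJ)/def2-SVP in the gas phase on the substituted carbon at oxygen path, 7.4 kcal/mol, is lower than that on the substituted carbon at carbon path, 10.5 kcal/mol.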